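On seeing `N#C[C:8]1=[C:3](c2ccc(Br)cc2)[O:5][C:6](=[O:4])[C:9]1=[O:2]>>N#C[C:8]([C:3](c1ccc(Br)cc1)=[O:5])=[C:9]=[O:2].[C-:6]#[O+:4]` the forecaster thought of C6, the ring carbon that carries O4 and would leave with it as carbon monoxide. The step drawn here, read from left to right, is a loss of carbon monoxide from a furan-2,3-dione to an alpha-oxoketene.

The drawn ring has five atoms: C3, O5, C6, C9 and C8. The cyano group stands on C8 and the bromophenyl ring on C3. O5-C6 and C6-C9 are the two bonds that break. What has to be known about this step? Three things at least: how long the two breaking bonds are at the saddle point, how high that point lies, and where it falls along the path.

The forecaster judged O5-C6 to be the weaker and more polar of the two bonds, and it expected that bond to be markedly stretched at the saddle point. It reasoned that the stretching would be rewarded at once by conjugation of O5 with the emerging aryl ketone. It expected C6-C9 to be only modestly elongated, since that bond should gain from ketene formation only once the ring was opening. The forecaster judged the loss of carbon monoxide to be moderately endothermic, and it concluded that the saddle point should sit roughly midway along the path. The forecaster expected the cyano and aryl groups to stabilise the ketene and to keep the barrier from climbing higher.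

Take the lengths, beginning with the carbon-oxygen bond. The computed path has O5-C6 measuring 1.40 Å at the reactant end of the path and O5-C6 measuring 2.19 Å at the transition state. The forecast of 1.95 Å for O5-C6 is 0.24 Å shorter than the calculated value.

The carbon-carbon bond is the next thing to check. Here the optimised structures show C6-C9 measuring 1.55 Å at the reactant end of the path and C6-C9 measuring 2.19 Å at the transition state. The forecast of 1.65 Å for C6-C9 is 0.54 Å shorter than the calculated value.

Is this point a true saddle? It carries a single imaginary frequency of 171i cm-1. Which motion does that mode hold? Of the stretching of the two breaking bonds in the imaginary mode, O5-C6 makes up 31%. How many stages lie on the way from reactant to products? The path has a single stage.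

Energy has to be settled next. Unless something else is named, an energy here is an electronic energy at B3LYP-D3(BJ)/def2-SVP in the gas phase, and a barrier is counted from the reactant at its lowest located minimum. What does the whole step cost? The calculation assigns it a reaction energy of 26.9 kcal/mol in electronic energy between the separate, relaxed molecules of the two sides at B3LYP-D3(BJ)/def2-SVP in the gas phase. And the height of the saddle point? In the calculation the climb comes to a barrier of 32.6 kcal/mol in electronic energy above the reactant at its lowest located minimum at B3LYP-D3(BJ)/def2-SVP in the gas phase. The blind forecast of 30.0 kcal/mol for the barrier in electronic energy above the reactant at its lowest located minimum at B3LYP-D3(BJ)/def2-SVP in the gas phase lies 2.6 kcal/mol under the calculated value.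

The bonding at the saddle point remains to be examined. The bond orders are of Wiberg's kind, in the IAO basis and the charges are IAO charges. Around the ring the structure has O5-C3 with a bond order of 1.66 at the transition state, C9-C8 with a bond order of 1.38 and C8-C3 with a bond order of 1.08. The two carbonyl groups show C6-O4 with a bond order of 2.45 and C9-O2 with a bond order of 2.04. What happens to the charge on the departing carbon? The calculation assigns a charge of 0.47 e on C6 at the reactant end of the path and a charge of 0.25 e on C6 at the transition state.

And the two breaking bonds? The bond order of C6-C9 at the transition state, 0.28, is larger than that of O5-C6, 0.17. O5-C6 has covered 83% of the way to its product bond order at the transition state, and C6-C9 has covered 68% of the way to its product bond order. The two breaking bonds have made 76% of their change in bond order on average. As for the sequence, along the path C6-C9 lags behind O5-C6.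

Where, then, does the saddle point lie along the path? The blind forecast that the transition state would be central does not hold: the saddle point is late. B3LYP-D3(BJ)/def2-SVP puts this step's reaction energy too high: on the same geometries ωB97M-V/def2-TZVP gives +17.0 kcal/mol.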